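`C[N:2]([SiH3:1])[C:5](OCc1ccccc1)=[O:6]`

Nitrogen N2 carries three groups in the starting material: a methyl group, a silyl group whose silicon Si1 has three hydrogens, and the carbonyl carbon C5. C5 in turn carries the carbonyl oxygen O6 and a benzyloxy group, whose oxygen leads through a methylene group to a phenyl ring. The reaction as drawn is `C[N:2]([SiH3:1])[C:5](OCc1ccccc1)=[O:6]>>C/[N:2]=[C:5](\OCc1ccccc1)[O:6][SiH3:1]`. The step drawn here, read from left to right, is a 1,3-shift of a silyl group from nitrogen to oxygen.

The left-hand molecule is a benzyl carbamate whose nitrogen bears no hydrogen. One neutral molecule goes in and one neutral molecule comes out, built from the same atoms, and neither side carries a formal charge. At silicon, one bond forms and one breaks: Si1-N2 breaks and Si1-O6 forms. Within the carbamate core, N2-C5 rises to a double bond and C5-O6 drops to a single bond. The silicon keeps its three hydrogens, the methyl group stays on N2, and the benzyloxy group stays on C5, its oxygen still joined to C5 by a single bond. New in the product are the silicon-oxygen bond and the carbon-nitrogen double bond: O6 now bears silicon, and C5 bears O6, the benzyloxy oxygen and its double bond to N2. The drawing also fixes the geometry of that double bond: the methyl group on N2 and the benzyloxy group on C5 lie on the same side of it, and the silyloxy group lies on the opposite side.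

On geometries from B3LYP-D3(BJ)/def2-SVP throughout: electronic energies in the gas phase, with barriers from the reactant at its lowest located minimum. This step's barrier is 20.3 kcal/mol at B3LYP-D3(BJ)/def2-SVP and 17.7 kcal/mol at ωB97M-V/def2-TZVP: it moves by -2.6 kcal/mol. Over 77 steps of the class, computed alike, that change has a median of -2.1 kcal/mol; its middle eight tenths run from -3.8 kcal/mol to -1.5 kcal/mol: this step lies inside that span. The barrier at B3LYP-D3(BJ)/def2-SVP with the class's median added came within 1.7 kcal/mol of the barrier at ωB97M-V/def2-TZVP in eight of ten or more of these steps: allow for as much on a next step of the class. For this step the sum is 18.2 kcal/mol and the barrier at ωB97M-V/def2-TZVP 17.7 kcal/mol: 0.5 kcal/mol apart, within the allowance.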